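`COC(=O)[N:7]=[N+:8]=[N-:6].CC(=O)OC[C:5]#[C:4]C`

Two bonds have to be made: N7-C5 and N6-C4. I find none that has to be broken outright. I want the whole step in front of me. Here it is as drawn: `COC(=O)[N:7]=[N+:8]=[N-:6].CC(=O)OC[C:5]#[C:4]C>>COC(=O)[n:7]1[n:8][n:6][c:4](C)[c:5]1COC(C)=O`. As drawn, from left to right, this step is a 1,3-dipolar cycloaddition of an azide to an alkyne.

I take the partners in turn. In the azide `COC(=O)[N:7]=[N+:8]=[N-:6]` the chain runs N7, N8, N6. N7 carries the ester group, and the carbonyl carbon of that group stands directly on it. N8 sits in the middle with the positive formal charge. N6 is the terminal atom with the negative formal charge, and N8 is its one neighbour.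

Now the alkyne `C[C:4]#[C:5]COC(C)=O`. C5-C4 is the triple bond. C4 carries a methyl group. C5 carries a methylene group, and the acetoxy group hangs on that methylene. So N7 goes to the carbon with the methylene, and N6 goes to the carbon with the methyl.

The product `COC(=O)[n:7]1[n:8][n:6][c:4](C)[c:5]1COC(C)=O` has a five-membered ring. Going round it I meet N7, N8, N6, C4, C5. N8-N6 and C5-C4 both stand in that ring. N7 has three neighbours there: N8, C5 and the ester carbon. C4 has N6, C5 and the methyl carbon.

That is all the drawing gives me. Now I need my terms for the path. Unless something else is named, an energy here is an electronic energy at B3LYP-D3(BJ)/def2-SVP in the gas phase and a barrier is counted from the complex of the two partners. By bond order is meant the Wiberg bond order in the IAO basis. The path has a single stage.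

I start with the two forming bonds, on the climb. How long are N7-C5 and N6-C4 there? 24% into the stretch of the path in which the bonds change, the electronic energy at B3LYP-D3(BJ)/def2-SVP in the gas phase stands at 22.9 kcal/mol above the complex of the two partners; N7-C5 is 2.26 Å long (bond order 0.20), N6-C4 is 2.22 Å long (0.24).

Where does the transition state lie? The transition state lies at 30% of the stretch of the path in which the bonds change.

How high is it? The climb comes out as a barrier of 23.4 kcal/mol in electronic energy above the complex of the two partners at B3LYP-D3(BJ)/def2-SVP in the gas phase. Beside it stands a barrier of 27.7 kcal/mol in electronic energy above the complex of the two partners at ωB97M-V/def2-TZVP//B3LYP-D3(BJ)/def2-SVP in the gas phase.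

How far have the two forming bonds come at that saddle point? The two forming bonds have made 23% of their change in bond order at the transition state, on average: by that measure (under 40% early, over 60% late) it is early; where it lies on the way, in per cent of the stretch, is another measure.

I commit to that and move on. I turn to N7-C5 and N6-C4 again, past the transition state. 74% into the stretch of the path in which the bonds change, the electronic energy at B3LYP-D3(BJ)/def2-SVP in the gas phase stands at 9.8 kcal/mol below the complex of the two partners; N7-C5 is 1.76 Å long (bond order 0.82), N6-C4 is 1.61 Å long (0.96). The point at 74% of that stretch is not the path's end: its energy stands 48.6 kcal/mol above the minimum at the product end of the path. The calculation gives a reaction energy of -58.4 kcal/mol in electronic energy between the minima at the two ends of the path at B3LYP-D3(BJ)/def2-SVP in the gas phase.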